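How far does the barrier of this step move between two calculations on the same geometries, and what should I allow for on a next step of its kind?

Let us begin with the drawing, `CCCc1cc[n:5]cc1.[CH2:6]1[O:7][O:2]1>>CCCc1cc[n+:5]([O-:7])cc1.[CH2:6]=[O:2]`. N5 is the ring nitrogen of the first reactant: two ring carbons flank it, each with one hydrogen, and N5 itself carries no hydrogen and no formal charge. The propyl group stands on the ring carbon opposite N5. The second reactant, `[CH2:6]1[O:7][O:2]1`, is a three-membered ring of one carbon and two oxygens. C6 bears two hydrogens and is bonded to O7 and O2, which are also bonded to each other. The step drawn here, read from left to right, is an oxidation of a pyridine at nitrogen to its N-oxide by a dioxirane.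

Now for the bonds. N5-O7 forms, O7-O2 breaks and O7-C6 breaks. O2-C6 rises to a double bond. New in `CCCc1cc[n+:5]([O-:7])cc1` is the bond between N5 and O7: N5 bears a formal positive charge, and O7, bonded to N5 alone, bears a formal negative charge. C6 and O2 make up the second product, `C=O`.

Both barriers are electronic energies in the gas phase, counted from the separated molecules, on geometries from B3LYP-D3(BJ)/def2-SVP. +10.6 kcal/mol: by so much this step's barrier moves from B3LYP-D3(BJ)/def2-SVP, 9.1 kcal/mol, to ωB97M-V/def2-TZVP, 19.7 kcal/mol. In its class the 33 steps computed alike have a median move of +11.1 kcal/mol; eight of ten of those steps lie between +10.6 kcal/mol and +11.9 kcal/mol: this step lies at the lower edge of that span. For a next step computed alike expect the barrier at ωB97M-V/def2-TZVP within 0.8 kcal/mol of its barrier at B3LYP-D3(BJ)/def2-SVP plus the class's median: it held in eight of ten or more of these steps. Before anything is added, this step's two barriers stand 10.6 kcal/mol apart; the sum comes to 20.2 kcal/mol with the median, 0.5 kcal/mol away: within the allowance. This step is not among the 33 steps counted.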